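`c1c(C2CC2)[cH:4][cH:3][cH:2][c:10]1[O:7][CH2:8][CH:11]=[CH2:1]>>C1=C(C2CC2)[CH:4]=[CH:3][C@H:2]([CH2:1][CH:11]=[CH2:8])[C:10]1=[O:7]`

`FC(F)(F)C(F)(F)[c:12]1[cH:4][cH:3][cH:2][c:10]([O:7][CH2:8][CH:11]=[CH2:1])[cH:9]1>>FC(F)(F)C(F)(F)[C:12]1=[CH:9][C:10](=[O:7])[C@@H:2]([CH2:1][CH:11]=[CH2:8])[CH:3]=[CH:4]1`

Each of the two reactions drawn here, read from left to right, is a Claisen-type [3,3]-sigmatropic rearrangement of an allyl vinyl or allyl aryl ether, sulfide or amine.

Same in both, the cyclopropyl member and the pentafluoroethyl member: an allyl ether of a substituted phenol. Ring carbon C10 holds O7, and the chain O7, C8, C11, C1 runs out to a terminal alkene. C2 is the ring carbon next to C10 that carries a hydrogen and takes part in the reaction.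

Bond changes, same for both: C2-C1 forms, joining the alkene end to the ring, and O7-C8 breaks, cutting the allyl unit off the oxygen. The double bonds shift around those two. C10-O7 rises to a double bond. In the allyl unit, C8-C11 rises to a double bond and C11-C1 drops to a single bond, so the unit is now attached through its other end. In the ring, C2-C10 and C2-C3 drop to single bonds, and C3-C4 rises to a double bond.

The one change is the ring substituent: a cyclopropyl group in the cyclopropyl member, a pentafluoroethyl group in the pentafluoroethyl member. It sits on the ring carbon para to C2 and meta to C10, labelled C12 in the pentafluoroethyl member. C12 has neither C2 nor C10 as a neighbour. The group stands further off from the reacting atoms.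

Each product is a cyclohexadienone: a ring ketone at C10, with C2 holding one hydrogen and the allyl group.

Either member's barrier starts from the reactant at its lowest located minimum; no structure is optimised anew for either level: the geometries are those of B3LYP-D3(BJ)/def2-SVP; at 1.0 kcal/mol or less a gap counts as too close to call; all barriers here are electronic energies in the gas phase.

The cyclopropyl member's barrier stands at 37.3 kcal/mol and the pentafluoroethyl member's at 38.7 kcal/mol at B3LYP/def2-SVP: the cyclopropyl member has the lower barrier, by 1.4 kcal/mol.

For the cyclopropyl member the barrier at B3LYP-D3(BJ)/def2-SVP is 34.1 kcal/mol, for the pentafluoroethyl member it is 35.2 kcal/mol, a gap of 1.1 kcal/mol with the cyclopropyl member as the lower.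

The cyclopropyl member's barrier moves by -3.2 kcal/mol from B3LYP/def2-SVP to B3LYP-D3(BJ)/def2-SVP, the pentafluoroethyl member's by -3.5 kcal/mol; taken as the pentafluoroethyl member's barrier less the cyclopropyl member's, the gap is +1.4 kcal/mol at B3LYP/def2-SVP and +1.1 kcal/mol at B3LYP-D3(BJ)/def2-SVP, a move of 0.3 kcal/mol.

Taking the counted pairs of the class together, 1,500 pairs of 1,538 reactions, the same change of level moves a barrier by 3.3 kcal/mol in the median and a pair's gap by 0.5 kcal/mol, sizes without sign; eight of ten gaps move by 1.0 kcal/mol or less; 877 of the pairs have a gap that is called at B3LYP/def2-SVP: at B3LYP-D3(BJ)/def2-SVP the order is kept in 732 of these, turned round in none and too close to call in 145; this pair is one of those counted.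

For a further pair of this class, the estimate of the gap at B3LYP-D3(BJ)/def2-SVP is the gap at B3LYP/def2-SVP, to within 1.0 kcal/mol in eight cases of ten; against a gap's 0.5 kcal/mol, a barrier's own median move is 3.3 kcal/mol: twice as much or more; these numbers leave aside how near either level comes to the truth.

For this pair the gap's move is 0.3 kcal/mol: within the 1.0 kcal/mol that covers eight cases of ten; the order of the two holds, with the cyclopropyl member the lower at B3LYP/def2-SVP as at B3LYP-D3(BJ)/def2-SVP.

How often such an estimate holds was counted on some computed cases of the class; for further cases it may hold less often.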